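Looking at `C/[N:2]=[O+:6]/[CH-:4]C[C@H:1](C)[C:7](=O)O`, the forecaster saw an ylide-like molecule. It pictured the carbanion C4 as an internal nucleophile that would attack C1. The forecaster mistakenly reasoned that the carboxyl group would be pushed off C1 as something like an acyl cation, whereas such an attack would displace it with the bonding pair, like an acyl anion. From that mistaken premise it reasoned that the lone pair on N2 would catch this fragment.

The drawn structures say this much. In the reactant C4 carries a formal negative charge and O6 a formal positive one, and O6 is double-bonded to N2. One methylene group separates C4 and C1, and C1 bears a methyl group and the carboxyl carbon C7. In the product `C[N:2]([O:6][CH:4]1C[CH:1]1C)[C:7](=O)O` the formal charges are gone. C4-C1 forms and gives a three-membered carbon ring. C1-C7 breaks. N2-C7 forms, so the carboxyl group now sits on nitrogen, and O6 joins C4 to N2 by single bonds. The reacting atoms C1, C4, O6, N2 and C7 make up a ring of five atoms at the transition state.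

On the barrier, the forecaster thought the cost would come from breaking a carbon-carbon single bond while closing a small ring. It reasoned that the leaving bond should be a strong one. It expected some compensation, since the nitrogen would receive the carboxyl fragment and the charge separation of the reactant would be quenched. The forecaster judged that moving C7 across to N2 while C4 swings onto C1 would be geometrically demanding. It guessed a barrier above that of a plain ring closure but below that of an unassisted homolysis of a carbon-carbon bond.

On the geometry, the forecaster expected C1-C7 to be stretched but not broken at the transition state. It expected N2-C7 to be the longer of the two, since the migrating group would have some distance to swing. The forecaster assumed bond breaking and bond making to be about equally advanced, and it concluded that the transition state would be central.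

Now the calculated geometry of the saddle point. The calculation gives C4-C1 at 2.06 Å and N2-C7 at 1.73 Å and C1-C7 at 1.78 Å at the transition state. To see what these distances mean for the bonding, a convention is needed: charges are IAO charges and bond orders are Wiberg bond orders in the IAO basis, at B3LYP-D3(BJ)/def2-SVP on the data set's geometries. For the two bonds to the migrating carbon the calculation gives a bond order of 0.66 for N2-C7 at the transition state and a bond order of 0.68 for C1-C7. For the ring-closing bond it gives a bond order of 0.25 for C4-C1. Counted as shares of each bond's change: N2-C7 stands at 56% of its change in bond order, and C1-C7 stands at 28% of its change in bond order. For the ring closure, C4-C1 stands at 26% of its change in bond order. Over the whole set, on average the three forming and breaking bonds stand at 37% of their change in bond order. The migrating carbon carries a charge of 0.48 e on C7, and the nitrogen that receives it a charge of -0.16 e on N2.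

What remains is the height of the saddle point, and for the energies, the level is B3LYP-D3/TZVP in the gas phase and the energies are given in electronic energy, unless something else is named; a barrier is counted from the reactant as the data set optimised it on its own. The RGD1 data set reports no path followed from this saddle point at a DFT level; it assigned the saddle point to this reaction with a trained classifier; the energies, at B3LYP-D3/TZVP, are the set's own, and the bond orders and charges are ours, at B3LYP-D3(BJ)/def2-SVP on the set's geometries. The calculation gives a 52.2 kcal/mol barrier in electronic energy at B3LYP-D3/TZVP in the gas phase (above the reactant as the data set optimised it on its own). Between the two sides it gives a -23.8 kcal/mol reaction energy in electronic energy at B3LYP-D3/TZVP in the gas phase (between the molecules of the two sides, each as the data set optimised it on its own). For the way back it gives a reverse barrier in electronic energy at B3LYP-D3/TZVP in the gas phase (above the product as the data set optimised it on its own) that comes to 76.0 kcal/mol.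

The verdicts come item by item. On the barrier: the blind forecast of 31.0 kcal/mol for the barrier in electronic energy at B3LYP-D3/TZVP in the gas phase (above the reactant as the data set optimised it on its own) lies 21.2 kcal/mol under the calculated value. On the breaking bond: the blind forecast of 2.05 Å for C1-C7 at the transition state is 0.27 Å longer than the calculated value. On the new bond to nitrogen: the forecast of 2.15 Å for N2-C7 is 0.42 Å longer than the calculated value. On the position of the saddle point: the blind forecast that the transition state would be central does not hold: the transition state is early.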